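Two molecules stand at the start: `Br[C:9]#[N+:4][O-:1]` and `C[C:6](C)=[CH:5]c1ccc(Br)cc1`. Bromonitrile oxide carries its bromine on C9, and C9 is triple-bonded to N4. N4 bears a formal positive charge and is single-bonded to O1, which bears a formal negative charge. The two ends of this chain, C9 and O1, are the atoms that take on new partners. In the alkene, C6 carries two methyl groups. C5 carries one hydrogen and a benzene ring, and that ring has a bromine at the position opposite C5.

Which end goes to which alkene carbon? One way is drawn as `Br[C:9]#[N+:4][O-:1].C[C:6](C)=[CH:5]c1ccc(Br)cc1>>C[C:6]1(C)[O:1][N:4]=[C:9](Br)[C@H:5]1c1ccc(Br)cc1`: C9-C5 forms, O1-C6 forms, and oxygen lands on the carbon with the two methyl groups. This is the methyl-bearing carbon at oxygen path, and its product is `CC1(C)ON=C(Br)[C@H]1c1ccc(Br)cc1`. The other way is drawn as `Br[C:9]#[N+:4][O-:1].C[C:6](C)=[CH:5]c1ccc(Br)cc1>>C[C:6]1(C)[C:9](Br)=[N:4][O:1][C@@H:5]1c1ccc(Br)cc1`: C9-C6 forms and O1-C5 forms. This is the methyl-bearing carbon at carbon path, and its product is `C[C:6]1(C)[C:9](Br)=[N:4][O:1][C@@H:5]1c1ccc(Br)cc1`. Each product has a five-membered ring made of O1, N4, C9, C5 and C6. In each ring C9 keeps its bromine, C9-N4 drops to a double bond and C5-C6 drops to a single bond. The two rings differ at C6: it has four carbon neighbours in the product of the methyl-bearing carbon at carbon path, and three carbons plus O1 in the product of the methyl-bearing carbon at oxygen path.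

The forecaster reasoned that the bond from C9 would be the more developed of the two forming bonds. It thought that C9 would be the end most sensitive to the two methyl groups on C6. Sending C9 to C6 should be costly on that more advanced bond. The oxygen bond should tolerate the two methyl groups better while it is still long. The aryl ring alone would have pulled O1 toward C5, but the forecaster judged that the argument about the carbon end would outweigh it. The forecaster expected that the path placing O1 on C6 would have the lower barrier, and it guessed a size for the gap between the two barriers.

The setting, unless another is named: electronic energy, ωB97M-V/def2-TZVP//B3LYP-D3(BJ)/def2-SVP, the gas phase, with a barrier measured from the separated molecules. On the order of the two barriers, the blind forecast that the methyl-bearing carbon at oxygen path would have the lower barrier holds: the barrier in electronic energy above the separated molecules at ωB97M-V/def2-TZVP//B3LYP-D3(BJ)/def2-SVP in the gas phase on the methyl-bearing carbon at oxygen path, 9.4 kcal/mol, is lower than that on the methyl-bearing carbon at carbon path, 12.7 kcal/mol. The blind forecast of 2.5 kcal/mol for the gap by which the methyl-bearing carbon at oxygen path would lie below the other, both barriers taken in electronic energy above the separated molecules at ωB97M-V/def2-TZVP//B3LYP-D3(BJ)/def2-SVP in the gas phase, came out 0.8 kcal/mol too small, which counts as a hit.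

The methyl-bearing carbon at oxygen path is favoured over the methyl-bearing carbon at carbon path, of the paths computed. In the calculation, the barrier in electronic energy above the separated molecules at ωB97M-V/def2-TZVP//B3LYP-D3(BJ)/def2-SVP in the gas phase of the methyl-bearing carbon at oxygen path lies 3.3 kcal/mol below that of the methyl-bearing carbon at carbon path.

How far have the bonds come at the two saddle points? The charges are IAO charges and the bond orders are of Wiberg's kind, in the IAO basis, at B3LYP-D3(BJ)/def2-SVP. The reacting atoms form a ring of five atoms at each transition state. The optimised structures have 2.27 Å for C9-C5 and 2.43 Å for O1-C6 at the transition state of the methyl-bearing carbon at oxygen path, and 2.28 Å for C9-C6 and 2.45 Å for O1-C5 at the transition state of the methyl-bearing carbon at carbon path. The transition state is early in both paths.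

Where do the two saddle points differ in charge? At the carbon end of the chain, the charge on C9 at the transition state of the methyl-bearing carbon at oxygen path, -0.12 e, is more positive than that at the transition state of the methyl-bearing carbon at carbon path, -0.15 e. At the oxygen end, the charge on O1 at the transition state of the methyl-bearing carbon at carbon path, -0.30 e, is more positive than that at the transition state of the methyl-bearing carbon at oxygen path, -0.34 e. The alkene carbons carry a charge of -0.17 e on C5 at the transition state of the methyl-bearing carbon at oxygen path and a charge of 0.09 e on C6. Across the fork they carry a charge of -0.12 e on C5 at the transition state of the methyl-bearing carbon at carbon path and a charge of 0.03 e on C6.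

And the two products? The reaction energy in electronic energy between the separate, relaxed molecules of the two sides at ωB97M-V/def2-TZVP//B3LYP-D3(BJ)/def2-SVP in the gas phase on the methyl-bearing carbon at oxygen path, -60.3 kcal/mol, is lower than that on the methyl-bearing carbon at carbon path, -58.0 kcal/mol.

One more pair of barriers remains: the barrier in electronic energy above the separated molecules at B3LYP-D3(BJ)/def2-SVP in the gas phase on the methyl-bearing carbon at oxygen path, 4.4 kcal/mol, is lower than that on the methyl-bearing carbon at carbon path, 6.8 kcal/mol.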